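Two bonds have to be made in `CC(=O)[N-:6][N+:1](C)=[CH2:4].C/[CH:7]=[CH:8]\C=O>>CC(=O)[N:6]1[N:1](C)[CH2:4][C@@H:7](C)[C@H:8]1C=O`: C4-C7 and N6-C8. C4-N1 drops to a single bond and C7-C8 drops to a single bond.

On the left, `CC(=O)[N-:6][N+:1](C)=[CH2:4]` is a chain of three atoms: C4, N1 and N6. C4 is a methylene end, double-bonded to N1. N1 also bears a methyl group and is drawn with a plus sign. N6 is drawn with a minus sign and bears an acetyl group. Its partner `C/[CH:7]=[CH:8]\C=O` has a double bond between C7 and C8, a methyl group on C7 and a formyl group on C8. So the outer atoms of the chain each meet one alkene carbon: C4 goes to C7 and N6 goes to C8. The product `CC(=O)[N:6]1[C@H:8](C=O)[C@H:7](C)[CH2:4][N:1]1C` has a five-membered ring. Its ring atoms are N6, N1, C4, C7 and C8. The methyl group on N1, the acetyl group on N6, the methyl group on C7 and the formyl group on C8 all stay in place. In the calculation the transition state is exo, with the formyl group s-cis to the C7-C8 double bond.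

The step drawn here, read from left to right, is a 1,3-dipolar cycloaddition of an azomethine imine to an alkene.

Conventions for these notes come next. Unless the sentence names something else, read every energy as electronic energy at B3LYP-D3(BJ)/def2-SVP in the gas phase and every barrier as measured from the complex of the two partners. Charges are IAO charges and bond orders are Wiberg bond orders in the IAO basis.

The atoms to watch are C4 with C7 and N6 with C8. 2% of the way along the stretch of the path in which the bonds change, the electronic energy at B3LYP-D3(BJ)/def2-SVP in the gas phase lies 4.6 kcal/mol above the complex of the two partners; C4-C7 measures 2.73 Å (bond order 0.07), N6-C8 measures 2.70 Å (0.04).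

Where does the transition state lie on the way? 35% of the stretch of the path in which the bonds change lies before the transition state. How high does it stand? The calculation gives a barrier of 10.0 kcal/mol at B3LYP-D3(BJ)/def2-SVP in the gas phase, in electronic energy, above the complex of the two partners. Beside it goes a barrier of 14.5 kcal/mol at ωB97M-V/def2-TZVP//B3LYP-D3(BJ)/def2-SVP in the gas phase, in electronic energy, above the complex of the two partners.

How far have the bond changes come there? Judged by how far the bond changes have come at the transition state, 32% on average (under 40% early, over 60% late), the transition state is early; the per cent of the stretch says where it lies on the way, which is another measure.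

Which of the two new bonds has come further at that point? At the transition state, C4-C7 is further along than N6-C8. Do C4-C7 and N6-C8 change together or one after the other? Along the path N6-C8 lags behind C4-C7. At what place in the stretch is each bond midway through its change? C4-C7 has made half of its change by 38% of the stretch of the path in which the bonds change, and N6-C8 has made half of its change by 68% of that stretch. On the shape of the path, the path has a single stage.

Now the same atoms again, C4 with C7 and N6 with C8. 99% of the way along the stretch of the path in which the bonds change, the electronic energy at B3LYP-D3(BJ)/def2-SVP in the gas phase lies 19.3 kcal/mol below the complex of the two partners; C4-C7 measures 1.54 Å (bond order 0.97), N6-C8 measures 1.60 Å (0.89). From the point at 99% of that stretch the energy has 12.3 kcal/mol yet to fall to the minimum at the product end of the path. The step has a reaction energy of -31.6 kcal/mol at B3LYP-D3(BJ)/def2-SVP in the gas phase, in electronic energy, between the minima at the two ends of the path.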